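Question: how does `C/[C:5](O)=[C:4](\O)C[C:8](=O)[OH:7]` turn into `CC(O)(O)C1(O)CC1=O` in a single step, in what sequence do the bonds change, and how high is the barrier?

Read the structures as drawn. C4 and C5 are the two carbons of a double bond, and each of them carries a hydroxyl group. C5 also bears a methyl group. C4 is joined through a methylene group to C8, the carbon of a carboxylic acid, and O7 is the hydroxyl oxygen of that acid. In the product C4, the methylene carbon and C8 make up a three-membered ring, C8 keeps its carbonyl oxygen, and C5 carries two hydroxyl groups, one of them O7. With labels the reaction is `C/[C:5](O)=[C:4](\O)C[C:8](=O)[OH:7]>>C[C:5](O)([OH:7])[C:4]1(O)C[C:8]1=O`. Two bonds form and one breaks. C8-C4 forms and closes the ring. C5-O7 forms. C8-O7 breaks. C4-C5 drops to a single bond. At the transition state the reacting atoms C4, C5, O7 and C8 form a ring of four atoms.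

What would one expect from the structures alone? The forecaster reasoned that the double bond would attack the acid carbon as the only electrophile at hand. It reasoned that C5 would then be left as a cationic centre stabilised by its hydroxyl group, and that this centre would pull O7 across. The oxygen was expected to reach C5 while still attached to C8 and to let go of C8 only afterwards. The path should therefore run in two stages, with the carbon-carbon bond as the opening stage and the migration of the oxygen as the closing one. The forecaster thought that the cost would be very large, since conjugation would be lost, a carbon-oxygen bond would be cleaved and a three-membered ketone ring would be built. It expected a late transition state that would look like the product.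

Now follow the computed path from the reactant end. Two conventions come in here: the level is B3LYP-D3(BJ)/def2-SVP in the gas phase and the energies are given in electronic energy, unless something else is named; a barrier is counted from the minimum at the reactant end of the path, and bond orders are Wiberg bond orders in the IAO basis.

Look at the carbon-carbon contact and at the two bonds of O7 near the start of the stretch: at 24% of the stretch of the path in which the bonds change the electronic energy at B3LYP-D3(BJ)/def2-SVP in the gas phase is 42.5 kcal/mol above the minimum at the reactant end of the path, with C8-C4 at 1.97 Å (bond order 0.18), C5-O7 at 2.39 Å (0.01), C8-O7 at 1.42 Å (0.93).

Where does the top of the path lie? The transition state lies at 61% of the stretch of the path in which the bonds change. The climb to it comes out as a barrier of 80.4 kcal/mol in electronic energy above the minimum at the reactant end of the path at B3LYP-D3(BJ)/def2-SVP in the gas phase. The second level of theory, applied to the same geometries, gives a barrier of 79.6 kcal/mol in electronic energy above the minimum at the reactant end of the path at ωB97M-V/def2-TZVP//B3LYP-D3(BJ)/def2-SVP in the gas phase. On the height, the blind forecast of 60.0 kcal/mol for the barrier in electronic energy above the minimum at the reactant end of the path at B3LYP-D3(BJ)/def2-SVP in the gas phase came out 20.4 kcal/mol too low. As for the position of the saddle point, the blind forecast that the transition state would be late does not hold: judged by how far the bond changes have come, the transition state is central.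

Next look at the same three bonds at the product end of the stretch, where O7 stands at its new carbon: at 99% of the stretch of the path in which the bonds change the electronic energy at B3LYP-D3(BJ)/def2-SVP in the gas phase is 55.2 kcal/mol above the minimum at the reactant end of the path, with C8-C4 at 1.47 Å (bond order 0.91), C5-O7 at 1.46 Å (0.88), C8-O7 at 2.19 Å (0.09).

Do the bonds change one after the other? For the ring closure against the arrival of the oxygen, along the path C5-O7 lags behind C8-C4. The same question for the departure of the oxygen is settled likewise: along the path C8-O7 lags behind C8-C4. Concerning the two bonds of O7, the blind forecast that C5-O7 would change before C8-O7 along the path does not hold: along the path C8-O7 and C5-O7 change together. The forecast that the path would run in two stages does not hold: along the path the bonds change in one stage.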